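`CCC(=O)[C:5]1=[CH:4][O:9][C:1]1(C)C>>CCC(=O)[C:5]([CH:4]=[O:9])=[C:1](C)C`

`COC(=O)C[C:5]1=[CH:4][O:9][C:1]1(C)C>>COC(=O)C[C:5]([CH:4]=[O:9])=[C:1](C)C`

Each of the two reactions drawn here, read from left to right, is a four-electron ring opening of a 2H-oxete.

In the propanoyl member and the (methoxycarbonyl)methyl member alike, the starting molecule is a four-membered ring of three carbons and one oxygen, with one carbon-carbon double bond in it. The ring runs C1, O9, C4, C5 and back to C1. C1 carries two methyl groups, C4 carries one hydrogen, and C5 is joined to C4 by the ring double bond. One bond breaks: O9-C1, the single bond between the ring oxygen and the dimethyl carbon. No new pair of atoms is joined. O9-C4 rises to a double bond, C5-C1 rises to a double bond, and C4-C5 drops to a single bond. The one group that is changed stands directly on C5, a ring atom in two of those bonds. In the propanoyl member, C5 carries a ketone carbonyl, with an ethyl group on its other side. In the (methoxycarbonyl)methyl member, C5 carries a methylene, and that methylene carries a methyl ester, its carbonyl one atom removed from C5. Each product is an open chain: C4 and O9 make an aldehyde on C5, and C5 is double-bonded to C1, which keeps its two methyl groups. The changed group stays on C5 in each product.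

A gap is called only where it is larger than 1.0 kcal/mol; either member's barrier starts from the reactant at its lowest located minimum; the energies in both media rest on the geometries optimised in the gas phase; the kind of energy and the level stay the same throughout: electronic energy, at B3LYP-D3(BJ)/def2-SVP.

The propanoyl member comes to a barrier of 19.7 kcal/mol in the gas phase, the (methoxycarbonyl)methyl member to one of 24.8 kcal/mol: the two lie 5.1 kcal/mol apart, and the propanoyl member has the lower barrier.

In a conductor-like polarizable continuum model of toluene one finds a barrier of 18.7 kcal/mol for the propanoyl member and of 23.8 kcal/mol for the (methoxycarbonyl)methyl member; between the two lies a gap of 5.1 kcal/mol, the propanoyl member being the lower.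

With the change of medium the propanoyl member's barrier moves by -1.0 kcal/mol and the (methoxycarbonyl)methyl member's by -1.0 kcal/mol: taken as the (methoxycarbonyl)methyl member's barrier less the propanoyl member's, the gap is +5.1 kcal/mol before the change and after, no move to the tenth.

For the 368 pairs counted in this class, which 264 reactions make up, the sizes of the moves have these medians: 1.0 kcal/mol for a barrier, 0.2 kcal/mol for a gap; for eight of ten gaps the move is 0.5 kcal/mol or less; counted over the 296 pairs whose gap is called in the gas phase: the same order in the conductor-like model of toluene in 289, the other order in none, too close to call in 7; this pair is one of those counted.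

When a further pair of the class is taken up, the gap in the gas phase carries over to the conductor-like model of toluene as it is, within 0.5 kcal/mol in eight cases of ten; the barriers themselves move at least twice as far: 1.0 kcal/mol in the median against 0.2 kcal/mol; the 0.5 kcal/mol comes from the spread of the gaps' moves and holds nothing of the error of the continuum model.

This pair's gap moves by 0.0 kcal/mol, within the 0.5 kcal/mol that eight of ten keep; the propanoyl member has the lower barrier in the gas phase and in the conductor-like model of toluene alike: the order holds.

How often such an estimate holds was counted on some computed cases of the class; for further cases it may hold less often.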